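What barrier does the step `[C@H]1(C)OC[c:10]2c(O)c(OC)[c:9]([cH:4][c:6]2C1)[O:2][C:8]([CH:1]=[CH2:7])(C)C>>[C:8](C)(=[CH:1][CH2:7][C@H:4]1[C:6]2C[C@H](OC[C:10]=2C(O)=C([C:9]1=[O:2])OC)C)C` have, and what lengths do C7-C4 and C8-O2 reach at its transition state?

The forecaster reasoned that the benzene ring of the reactant would be lost in the product, so that the step should be weakly driven and the barrier high. As drawn, the step is the Claisen rearrangement of an allyl aryl ether. In the reactant, O2 links the ring carbon C9 to C8, and C8 carries two methyl groups and the vinyl group made of C1 and C7. The ring carbon C4 bears a hydrogen and stands between C9 and C6. In the product, C7-C4 forms and C8-O2 breaks. O2-C9 turns into a double bond, C1-C8 becomes a double bond, and C7-C1 becomes a single bond. In the ring, C9-C4 and C4-C6 drop to single bonds, and C6-C10 becomes double. C4 keeps its hydrogen and now carries a chain of C7, C1 and C8, with the two methyl groups on C8.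

The forecaster judged the two methyl groups on C8 to be the main perturbation. It reasoned that the tertiary allylic carbon would weaken C8-O2 and would stabilise the partial positive and radical-like character on the allyl fragment. The forecaster expected the methoxy and hydroxy groups to help slightly. It concluded that the barrier should lie under that of the simple allyl ether. The forecaster pictured a dissociative transition state. It expected C8-O2 to be stretched past the unsubstituted case because of the tertiary centre. The forming C7-C4 bond would be long there too.

The energy comes next. Both geometries and energies are those of OrbMol v2, which is a neural network potential. Barriers count from the minimum at the start of the path, as gas-phase electronic energy. The overall step carries a reaction energy that comes to 2.7 kcal/mol between the path's two minima. The climb comes out as a barrier of 30.2 kcal/mol. The blind forecast of 29.0 kcal/mol for the barrier proved 1.2 kcal/mol too low. A single initial conformer lies behind the barrier.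

Now the structure of the saddle point. Bond orders are of Wiberg's kind, by GFN2-xTB. Around the ring, the computation shows a bond order of 1.20 for C9-C4 at the transition state, a bond order of 1.25 for C4-C6 and a bond order of 1.52 for C6-C10. Outside the ring, it shows a bond order of 1.41 for O2-C9, a bond order of 1.38 for C1-C8 and a bond order of 1.51 for C7-C1. The two bonds named in the question show a bond order of 0.32 for C7-C4 and a bond order of 0.29 for C8-O2.

For the breaking bond, the optimised structures have C8-O2 measuring 1.46 Å at the start of the path, beside C8-O2 at 2.08 Å at the transition state. The forecast of 2.25 Å for C8-O2 turned out 0.17 Å too long. The new bond measures a C7-C4 distance of 1.57 Å at the product end of the path, beside C7-C4 of length 2.18 Å in the transition structure. The guess of 2.40 Å for C7-C4 turned out 0.22 Å too long. The potential approximates ωB97M-V/def2-TZVPD. The energy of the saddle point was lowered by three tenths of a kcal/mol, to match DFT on steps of this kind.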